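How far along its path does the saddle point of this step lie, and does that go with the other steps of its class?

Let us begin with what the drawing shows at the reacting atoms: `[CH:6]#[CH:8].CCO[BH:1]OCC>>CCO[B:1](OCC)[CH:6]=[CH2:8]`. On the left stand two molecules. One is ethyne, `[CH:6]#[CH:8]`, with two carbons, C6 and C8, joined by a triple bond. Each of these carbons carries one hydrogen of its own and no other group. The other molecule is diethoxyborane, `CCO[BH:1]OCC`. Its boron atom, B1, carries the hydrogen H1 and two ethoxy groups, each joined to boron through its oxygen. So the groups next to the reacting atoms are few: two hydrogens on the carbon side, two ethoxy groups on the boron side.

As drawn, from left to right, this step is a hydroboration of an alkyne by a free monomeric borane, boron and hydrogen adding to one side over four centres.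

Now let us go through the labels atom by atom, and compare the two sides of the arrow. On the right stands one molecule, `[CH2:8]=[CH:6][B:1](OCC)OCC`. Boron still carries both ethoxy groups, and these are drawn alike on the two sides, so nothing within them changes. What boron has exchanged is its third partner: H1 has gone and C6 stands in its place. Two bonds form, C6-B1 and C8-H1, and one breaks, B1-H1. The hydrogen H1 thus ends up on C8, the carbon that does not take boron.

Now look at the two carbons in the product. C6 carries B1, its own hydrogen and the link to C8. C8 carries its own hydrogen and the former H1, which makes it a methylene end. The link C6-C8 is drawn triple on the left and double on the right. The two carbons of ethyne are alike in the drawing, so the labels alone tell them apart: C6 is simply the carbon we have named as the one that meets boron. That leaves four atoms to watch along the path: B1, H1, C6 and C8.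

Counted from the complex of the two partners, the energies are electronic, at B3LYP-D3(BJ)/def2-SVP in the gas phase; how far a bond has come is measured by the share made of its change in Wiberg bond order from end to end of the path. 38.2 kcal/mol up to the saddle point, -48.1 kcal/mol from end to end of the path. The saddle point has C6-B1 at 1.80 Å (bond order 0.53), C8-H1 at 1.73 Å (bond order 0.18) and B1-H1 at 1.27 Å (bond order 0.69). There the three forming and breaking bonds have come 33% of their way on the mean; in its class, 92 steps computed alike, the median is 28% and eight of ten lie between 21% and 34%: this step lies at the upper edge of that span, within a point of its end. Cut in two at their median reaction energy, -48.9 kcal/mol, these steps part so: the more downhill half has its saddle points at a median of 26%, the other half at 29%: 3 points apart, the more downhill half the less far along, but step by step the tie is weak (a correlation of +0.27 between reaction energy and progress; under +0.50): in this class the two halves do not part clearly; this step is of the less downhill half. Beside two other classes computed alike, from the most downhill on, each with its median reaction energy and the median of how far the bonds have come at its saddle points: this step's class, 92 steps: -48.9 kcal/mol, 28%; an uncatalysed four-centre hydrosilylation of carbon dioxide, 44 steps: -12.1 kcal/mol, 49%; a [2+2] cycloreversion of a beta-lactam to an alkene and an isocyanate, 36 steps: +13.8 kcal/mol, 66%. Within 7 points of the median of this step's class: there lie eight of ten or more of its steps, and so much a next step of the class has to allow for.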